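A: Read the groups off the drawing: `C[C:8]1(C)[C:6](=O)[O:3][C@@H:1]1C=O>>C[C:8](C)=[CH:1]C=O.O=[C:6]=[O:3]`. The reactant has a four-membered ring. C8 carries two methyl groups, C1 carries a formyl group and one hydrogen, and C6 is a carbonyl carbon bonded to O3.

B: Which bonds have to change?

A: C8-C6 and C1-O3 break. C8-C1 rises to a double bond, and O3-C6 rises to a double bond in the carbon dioxide that leaves.

A: As drawn, from left to right, this step is a loss of carbon dioxide from a beta-lactone ([2+2] cycloreversion to an alkene).

B: What would one expect from these groups alone?

A: The forecaster reasoned that the carbon-oxygen bond C1-O3 should go well ahead of the carbon-carbon bond C8-C6. The forecaster pictured a transition state with positive charge on C1 and negative charge on O3. It reasoned that the formyl group should destabilize that charge and raise the barrier somewhat. The methyl groups on C8 should stabilize the developing alkene. The forecaster expected a strong release of energy from forming carbon dioxide and an aldehyde conjugated with the new double bond.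

B: Then how high is the climb? Define your terms before you answer.

A: Barriers are counted from the reactant at its lowest located minimum; unless something else is named they are given in electronic energy, in the gas phase, at ωB97M-V/def2-TZVP//B3LYP-D3(BJ)/def2-SVP. For this ring opening the calculation finds a barrier in electronic energy above the reactant at its lowest located minimum at ωB97M-V/def2-TZVP//B3LYP-D3(BJ)/def2-SVP in the gas phase that comes to 47.2 kcal/mol.

A: The blind forecast of 37.0 kcal/mol for the barrier in electronic energy above the reactant at its lowest located minimum at ωB97M-V/def2-TZVP//B3LYP-D3(BJ)/def2-SVP in the gas phase was 10.2 kcal/mol too low.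

B: Does that number depend on the method?

A: Keeping the structures of the saddle point and of the minima on both sides as B3LYP-D3(BJ)/def2-SVP gave them, the barrier in electronic energy above the reactant at its lowest located minimum in the gas phase is 40.5 kcal/mol at B3LYP-D3(BJ)/def2-SVP, 48.3 kcal/mol at M06-2X/def2-TZVP, 44.7 kcal/mol at PBE0-D3(BJ)/def2-TZVP, 48.3 kcal/mol at ωB97X-D/def2-SVP and 47.2 kcal/mol at ωB97M-V/def2-TZVP. Taken one at a time, going from B3LYP-D3(BJ)/def2-SVP to M06-2X/def2-TZVP//B3LYP-D3(BJ)/def2-SVP, in electronic energy in the gas phase, raises the barrier, counted from the reactant at its lowest located minimum, by 7.8 kcal/mol. Next, going from B3LYP-D3(BJ)/def2-SVP to PBE0-D3(BJ)/def2-TZVP//B3LYP-D3(BJ)/def2-SVP, in electronic energy in the gas phase, raises the barrier, counted from the reactant at its lowest located minimum, by 4.2 kcal/mol. Last of the three, going from B3LYP-D3(BJ)/def2-SVP to ωB97X-D/def2-SVP//B3LYP-D3(BJ)/def2-SVP, in electronic energy in the gas phase, raises the barrier, counted from the reactant at its lowest located minimum, by 7.9 kcal/mol.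

B: And where does the step lead?

A: The step comes with a reaction energy of -17.0 kcal/mol in electronic energy between the minima at the two ends of the path at ωB97M-V/def2-TZVP//B3LYP-D3(BJ)/def2-SVP in the gas phase. Beside it stands a reaction energy of -22.0 kcal/mol in electronic energy between the minima at the two ends of the path at B3LYP-D3(BJ)/def2-SVP in the gas phase.

B: What about the two products once they have parted?

A: That figure is a reaction energy of -13.7 kcal/mol in electronic energy between the separate, relaxed molecules of the two sides at ωB97M-V/def2-TZVP//B3LYP-D3(BJ)/def2-SVP in the gas phase. The blind forecast of -17.0 kcal/mol for the reaction energy in electronic energy between the separate, relaxed molecules of the two sides at ωB97M-V/def2-TZVP//B3LYP-D3(BJ)/def2-SVP in the gas phase was 3.3 kcal/mol too low.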